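The reactant `C/[C:4]([C:5](=[O:1])[NH2:9])=[C:6](/C)N` carries a primary amide on C4: the carbonyl carbon C5 is bonded to O1, to the amide nitrogen N9 and to C4. C4 also bears a methyl group and is double-bonded to C6. C6 holds a second methyl group and an amino group of its own.

What has to change to reach `C[C:4](=[C:5]=[O:1])[C:6](C)(N)[NH2:9]`? The amide nitrogen leaves the carbonyl carbon and lands on the alkene carbon next door but one. C5-N9 breaks and C6-N9 forms. In the drawn structures C4-C6 drops to a single bond and C5-C4 rises to a double bond. C5 is then left with only two neighbours, C4 and O1, each joined to it by a double bond, and C6 carries two amino groups and a methyl group.

Which atoms take part at the saddle point? Four of the five labelled atoms, C4, C5, C6 and N9, make up a ring there. O1 stands outside this ring, and so does its bond to C5.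

Where do the structures come from? The saddle point and the minima on both sides were optimised at B3LYP-D3(BJ)/def2-SVP in the gas phase. Every other level is a single point on those structures. A word on convention is due here: what follows is electronic energy at B3LYP-D3(BJ)/def2-SVP in the gas phase wherever nothing else is named, with each barrier counted from the minimum at the reactant end of the path.

How high is the barrier for moving N9 across, and how does the number differ when another level is applied to the same saddle point and minima? The shifts are told before the barriers.

What does the dispersion term do? Here, at B3LYP-D3(BJ)/def2-SVP, in electronic energy, the D3(BJ) dispersion term moves the barrier, counted from the minimum at the reactant end of the path, by 0.1 kcal/mol, which counts as about the same.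

What does the next level do? In the comparison, set against B3LYP-D3(BJ)/def2-SVP, M06-2X/def2-TZVP//B3LYP-D3(BJ)/def2-SVP raises the barrier, counted from the minimum at the reactant end of the path, by 2.4 kcal/mol, both in electronic energy in the gas phase.

And the remaining level? Likewise, set against B3LYP-D3(BJ)/def2-SVP, ωB97M-V/def2-TZVP//B3LYP-D3(BJ)/def2-SVP moves the barrier, counted from the minimum at the reactant end of the path, by 0.4 kcal/mol, which counts as about the same, both in electronic energy in the gas phase.

What, then, are the barriers themselves, taken in the same order of levels? For this migration of the amino group, keeping the structures of the saddle point and of the minima on both sides as B3LYP-D3(BJ)/def2-SVP gave them, the barrier in electronic energy above the minimum at the reactant end of the path in the gas phase is 45.2 kcal/mol at B3LYP-D3(BJ)/def2-SVP, 45.1 kcal/mol at B3LYP/def2-SVP, 47.6 kcal/mol at M06-2X/def2-TZVP and 45.7 kcal/mol at ωB97M-V/def2-TZVP.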